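How do the four rival paths of this ring-forming reaction, exo meta, endo meta, exo ortho and endo ortho, compare in their transition states and barriers?

The diene `CS/[CH:8]=[CH:9]/[CH:2]=[CH2:3]` carries the methylthio group on C8, at one end of its four-carbon chain. The other end, C3, is a bare methylene end, and C9 and C2 lie between them. The dienophile `O=C/[CH:7]=[CH:6]/C(F)(F)F` carries the aldehyde group on C7 and the trifluoromethyl group on C6. Two bonds form on every path, and they fix the name of the path. On the meta paths C3-C7 and C8-C6 form, which joins the sulfur-bearing carbon to the trifluoromethyl-bearing carbon. On the ortho paths C3-C6 and C8-C7 form, which joins it to the aldehyde-bearing carbon. Everywhere C2-C9 rises to a double bond, while C3-C2, C9-C8 and the old double bond of the dienophile each drop to a single bond. Each pairing comes as an exo and an endo path, with the products exo meta `CS[C@@H]1C=CC[C@@H](C=O)[C@@H]1C(F)(F)F`, endo meta `CS[C@@H]1C=CC[C@H](C=O)[C@H]1C(F)(F)F`, exo ortho `CS[C@@H]1C=CC[C@H](C(F)(F)F)[C@H]1C=O` and endo ortho `CS[C@@H]1C=CC[C@@H](C(F)(F)F)[C@@H]1C=O`. In all four transition states the aldehyde carbonyl is s-cis to the reacting double bond beside it, and the reacting atoms form a ring of six atoms.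

The forecaster reasoned that the methylthio group would raise the occupied orbital of the diene and concentrate it on C3. It reasoned that the empty orbital of the dienophile would be largest at C6, remote from the carbonyl. The forecaster expected that the large coefficients would pair up, with C3 bonding to C6 and C8 to C7. The forecaster mistakenly held that the meta arrangement would pair the small coefficients, when it pairs each small one with a large one, and noted that it would bring C8 up against the trifluoromethyl-bearing C6. The forecaster argued that the aldehyde carbonyl could interact with the developing pi system in the endo arrangement, and that endo would beat exo in both pairings. The forecaster judged that the meta penalty would exceed the endo-exo gap, and that both ortho paths would lie below both meta paths.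

What follows is electronic energy at ωB97M-V/def2-TZVP on geometries from B3LYP-D3(BJ)/def2-SVP in the gas phase wherever nothing else is named, with each barrier counted from the separated molecules. The blind forecast that the barriers would rise in the order the endo ortho path, the exo ortho path, the endo meta path and the exo meta path holds as far as the calculation tells them apart: in rising order of the barrier in electronic energy above the separated molecules at ωB97M-V/def2-TZVP//B3LYP-D3(BJ)/def2-SVP in the gas phase: the endo ortho path, 9.8 kcal/mol; the exo ortho path, 11.5 kcal/mol; the endo meta path, 14.7 kcal/mol, and the exo meta path, 15.1 kcal/mol, about the same.

Next come the transition states, beginning with the meta pair. By bond order is meant the Wiberg bond order in the IAO basis, at B3LYP-D3(BJ)/def2-SVP. C8-C6 at the transition state of the exo meta path, 2.14 Å, is shorter than C3-C7, 2.32 Å. C3-C7 has made 33% of its change in bond order at the transition state of the exo meta path, and C8-C6 has made 42% of its change in bond order. On the endo side of this pair, C3-C7 at the transition state of the endo meta path, 2.24 Å, and C8-C6, 2.24 Å, are about the same. C3-C7 has made 34% of its change in bond order at the transition state of the endo meta path, and C8-C6 has made 38% of its change in bond order.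

The ortho pair makes the other two bonds. C3-C6 at the transition state of the exo ortho path, 2.04 Å, is shorter than C8-C7, 2.75 Å. C3-C6 has made 46% of its change in bond order at the transition state of the exo ortho path, and C8-C7 has made 16% of its change in bond order. C3-C6 is further along than C8-C7 at the transition state of the exo ortho path. The endo ortho structure comes next. C3-C6 at the transition state of the endo ortho path, 2.06 Å, is shorter than C8-C7, 2.65 Å. C3-C6 has made 46% of its change in bond order at the transition state of the endo ortho path, and C8-C7 has made 15% of its change in bond order. C3-C6 is further along than C8-C7 at the transition state of the endo ortho path. The transition state is early in all four paths.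

The two ortho paths make the same bonds and differ by the endo or exo approach of the dienophile. The endo ortho path is favoured over the exo ortho path, of the paths computed, and the barrier in electronic energy above the separated molecules at ωB97M-V/def2-TZVP//B3LYP-D3(BJ)/def2-SVP in the gas phase of the exo ortho path lies 1.7 kcal/mol above that of the endo ortho path. Between the two endo paths, the barrier in electronic energy above the separated molecules at ωB97M-V/def2-TZVP//B3LYP-D3(BJ)/def2-SVP in the gas phase of the endo ortho path lies 4.9 kcal/mol below that of the endo meta path. Over the four paths, the calculation finds a range of 5.3 kcal/mol between the lowest and the highest value of the barrier in electronic energy above the separated molecules at ωB97M-V/def2-TZVP//B3LYP-D3(BJ)/def2-SVP in the gas phase in the series.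

Each path then ends at its own product. For the exo meta product the calculation gives a reaction energy of -45.4 kcal/mol in electronic energy between the separate, relaxed molecules of the two sides at ωB97M-V/def2-TZVP//B3LYP-D3(BJ)/def2-SVP in the gas phase on the exo meta path. The endo meta product shows a reaction energy of -44.8 kcal/mol in electronic energy between the separate, relaxed molecules of the two sides at ωB97M-V/def2-TZVP//B3LYP-D3(BJ)/def2-SVP in the gas phase on the endo meta path. The exo ortho product comes to a reaction energy of -46.9 kcal/mol in electronic energy between the separate, relaxed molecules of the two sides at ωB97M-V/def2-TZVP//B3LYP-D3(BJ)/def2-SVP in the gas phase on the exo ortho path. The endo ortho product has a reaction energy of -46.3 kcal/mol in electronic energy between the separate, relaxed molecules of the two sides at ωB97M-V/def2-TZVP//B3LYP-D3(BJ)/def2-SVP in the gas phase on the endo ortho path.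

Does the reaction energy go along with the barrier here?

Among the four paths, in every pair that differs in both, the lower barrier in electronic energy above the separated molecules at ωB97M-V/def2-TZVP//B3LYP-D3(BJ)/def2-SVP in the gas phase goes with the lower reaction energy between the separate, relaxed molecules of the two sides; in two further pairs the barrier differs though the reaction energy does not.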